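In `C[B:2](c1ccc([N+](=O)[O-])cc1)[CH2:7][C:6]#[N:5]>>C[B:2](c1ccc([N+](=O)[O-])cc1)[N:5]=[C:6]=[CH2:7]`, the boron atom B2 carries three groups: a methyl group, a phenyl ring with a nitro group para to boron, and the methylene carbon C7. C7 in turn bears the cyano group, C6 and N5, so the nitrogen stands at the end of a chain of three atoms leading away from boron.

On the right of the arrow, the methyl group and the ring are still on B2, but the third group is attached through nitrogen. B2-N5 forms and B2-C7 breaks. C7-C6 rises to a double bond, and C7 ends as a terminal methylene group. C6-N5, drawn triple on the left, is drawn double on the right.

As drawn, from left to right, this step is a 1,3 shift of boron from carbon to nitrogen in alpha-boryl nitriles.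

The saddle point and the minima on both sides were optimised at B3LYP-D3(BJ)/def2-SVP in the gas phase. The drawings give no energy, so the open question is how high this shift of boron lies. Unless the sentence names something else, read every energy as electronic energy at B3LYP-D3(BJ)/def2-SVP in the gas phase and every barrier as measured from the reactant at its lowest located minimum.

What does the level of the optimisation give? The calculation finds a barrier that comes to 25.4 kcal/mol above the reactant at its lowest located minimum, in electronic energy at B3LYP-D3(BJ)/def2-SVP in the gas phase.

What does B3LYP-D3(BJ)/6-31G(d) give on those geometries, with another basis set? This step then has a barrier that comes to 25.7 kcal/mol above the reactant at its lowest located minimum, in electronic energy at B3LYP-D3(BJ)/6-31G(d)//B3LYP-D3(BJ)/def2-SVP in the gas phase.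

And what of M06-2X/6-311+G(d,p), which differs in both functional and basis set? On the same geometries, this step has a barrier that comes to 24.1 kcal/mol above the reactant at its lowest located minimum, in electronic energy at M06-2X/6-311+G(d,p)//B3LYP-D3(BJ)/def2-SVP in the gas phase.

Now for the two ends of the path: what separates the boryl nitrile from its rearranged product? The level of the optimisation has a reaction energy that comes to -9.0 kcal/mol between the reactant and the product, each at its lowest located minimum, in electronic energy at B3LYP-D3(BJ)/def2-SVP in the gas phase. The first of the other levels brings a reaction energy that comes to -5.3 kcal/mol between the reactant and the product, each at its lowest located minimum, in electronic energy at B3LYP-D3(BJ)/6-31G(d)//B3LYP-D3(BJ)/def2-SVP in the gas phase. The second brings a reaction energy that comes to -2.6 kcal/mol between the reactant and the product, each at its lowest located minimum, in electronic energy at M06-2X/6-311+G(d,p)//B3LYP-D3(BJ)/def2-SVP in the gas phase.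

One question remains: how far does the barrier at each of the other levels stand from the barrier at the level of the optimisation? For the first of them, with B3LYP-D3(BJ)/def2-SVP as the reference, B3LYP-D3(BJ)/6-31G(d)//B3LYP-D3(BJ)/def2-SVP moves the barrier, counted from the reactant at its lowest located minimum, by no more than 0.3 kcal/mol, in electronic energy in the gas phase: the two values count as about the same. For the second, with B3LYP-D3(BJ)/def2-SVP as the reference, M06-2X/6-311+G(d,p)//B3LYP-D3(BJ)/def2-SVP gives a barrier, counted from the reactant at its lowest located minimum, that is 1.3 kcal/mol lower, in electronic energy in the gas phase.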